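The bonds to be made in `CC(C)/[CH:7]=[S+:6]/[O-:1].COC(=O)OC[C:9]#[CH:5]>>COC(=O)OC[C:9]1=[CH:5][C@H:7](C(C)C)[S:6][O:1]1` are C7-C5 and O1-C9. As drawn, from left to right, this step is a 1,3-dipolar cycloaddition of a sulfine (a thiocarbonyl oxide) to an alkyne. This sulfine has two forms, and this step starts from the one with the larger group on carbon across from the oxygen; its barrier and reaction energy count from that form alone. In the sulfine, C7 carries one hydrogen and an isopropyl group and is double-bonded to S6, which bears the formal positive charge, while O1, single-bonded to S6, bears the formal negative charge. In the alkyne, C5 is the terminal carbon and carries a hydrogen, and C9 carries a methylene group whose oxygen belongs to a methyl carbonate. C7 bonds to C5, the hydrogen-bearing end of the alkyne, and O1 bonds to C9, its substituted end. C7-S6 drops to a single bond. C5-C9, a triple bond in the alkyne, is a double bond in the product. The product is a neutral five-membered ring with the atoms in the order O1, S6, C7, C5, C9, and it has no formal charges. C7 is a stereocentre in the product, bearing hydrogen, the isopropyl group, S6 and C5, with the configuration as drawn. Each barrier stands above the separated molecules; no structure was relaxed in a solvent model: each such model acts on the gas-phase geometries as they are; the level is B3LYP-D3(BJ)/def2-SVP throughout, and the kind of energy is electronic. For this step the calculation gives a barrier of 7.6 kcal/mol in the gas phase and of 10.6 kcal/mol in a conductor-like polarizable continuum model of acetonitrile; the shift with the change of medium is +3.0 kcal/mol. Taking the 695 counted steps of the class together, the shifts centre on a median of +3.1 kcal/mol, with eight of ten inside +1.5 kcal/mol to +4.2 kcal/mol; this step, itself counted, lies within that span. As for a further step of this class, the class's rule gives that step's barrier in the conductor-like model of acetonitrile as the one in the gas phase plus 3.1 kcal/mol; the margin that goes with the estimate is 1.6 kcal/mol, the span's greatest distance from the median; the margin tells how well the one medium's barrier can stand in for the other's, nothing on the continuum model's accuracy; with 1.6 kcal/mol of margin on 3.1 kcal/mol, eight cases of ten share the sign of the shift, while its size runs from +1.5 kcal/mol to +4.2 kcal/mol. Taking this step as the case, 7.6 kcal/mol plus 3.1 kcal/mol is 10.7 kcal/mol, and the calculation in the conductor-like model of acetonitrile has 10.6 kcal/mol; the two lie 0.1 kcal/mol apart, inside the margin; had nothing been added, 3.0 kcal/mol would lie between the two. Oxidised sulfur needs a larger basis than def2-SVP. B3LYP-D3(BJ)/def2-SVP puts this step's gas-phase barrier too low: on the same geometries ωB97M-V/def2-TZVP gives 18.2 kcal/mol.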